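`CC(=O)OCC[S:3]C.COC(=O)[CH2:2][Br:7]`

Sulfur S3 in `CC(=O)OCC[S:3]C` carries a methyl group and a two-carbon chain that ends in an ester group. Carbon C2 in `COC(=O)[CH2:2][Br:7]` is a methylene carbon bonded to a second ester group and to Br7. Drawn in one line, the step is `CC(=O)OCC[S:3]C.COC(=O)[CH2:2][Br:7]>>COC(=O)[CH2:2][S@+:3](C)CCOC(C)=O.[Br-:7]`.

What changes between the two sides? The S3-C2 bond forms and the C2-Br7 bond breaks. S3 ends up with three carbon neighbours and a formal positive charge, and Br7 stands alone as a bromide anion. Two neutral molecules become a pair of ions. The step drawn here, read from left to right, is a bimolecular alkylation of a sulfide by an alkyl halide to a sulfonium salt.

How high should the climb be? From the structures the forecaster expected the ester group on C2 to bring the barrier below that of an unactivated alkyl bromide with a sulfide. The forecaster reasoned that the carbonyl pi system would overlap with the forming and breaking bonds at C2. Bromide should be a good leaving group. The forecaster reasoned that the ester oxygens on the chain of S3 were too far away to take part. It reasoned that sulfur would act as an ordinary dialkyl sulfide. The forecaster argued that the barrier should still include the price of a bond to bromine largely broken and a formal positive charge built on sulfur.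

And where should the step end? The forecaster expected the separated ions to lie below the neutral reactants. It reasoned that ionic solvation in the continuum would outweigh the cost of making a sulfonium from a weaker nucleophile.

What does the calculation say about the climb? What follows is electronic energy at ωB97M-V/def2-TZVP on geometries from B3LYP-D3(BJ)/ma-def2-SVP (with p functions on hydrogen) in a conductor-like polarizable continuum model of acetonitrile wherever nothing else is named, with each barrier counted from the separated molecules; the geometries were optimised in that medium too. The attack of S3 on C2 meets a 16.0 kcal/mol barrier in electronic energy above the separated molecules at ωB97M-V/def2-TZVP//B3LYP-D3(BJ)/ma-def2-SVP (with p functions on hydrogen) in a conductor-like polarizable continuum model of acetonitrile. For this height, the blind forecast of 17.0 kcal/mol for the barrier in electronic energy above the separated molecules at ωB97M-V/def2-TZVP//B3LYP-D3(BJ)/ma-def2-SVP (with p functions on hydrogen) in a conductor-like polarizable continuum model of acetonitrile lies 1.0 kcal/mol over the calculated value and counts as a hit.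

From where is a barrier counted? The saddle point also carries a 19.5 kcal/mol barrier in electronic energy above the complex of the two partners at ωB97M-V/def2-TZVP//B3LYP-D3(BJ)/ma-def2-SVP (with p functions on hydrogen) in a conductor-like polarizable continuum model of acetonitrile. Counted from the complex of the two partners the barrier in electronic energy at B3LYP-D3(BJ)/ma-def2-SVP (with p functions on hydrogen) in a conductor-like polarizable continuum model of acetonitrile is 4.3 kcal/mol higher than counted from the separated molecules. Keep basis-set superposition in mind: with a double-zeta basis, partners that sit close use each other's basis functions, so the complex and the saddle point both come out a few kcal/mol too low relative to the separated molecules.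

What does the choice of method do? The structures stay fixed here, and only the energy evaluation changes. With the saddle point and the minima on both sides kept as optimised at B3LYP-D3(BJ)/ma-def2-SVP (with p functions on hydrogen), the barrier in electronic energy above the separated molecules in a conductor-like polarizable continuum model of acetonitrile comes to 8.4 kcal/mol at B3LYP-D3(BJ)/ma-def2-SVP (with p functions on hydrogen), 9.0 kcal/mol at B3LYP-D3(BJ)/def2-TZVP, 15.5 kcal/mol at M06-2X/def2-TZVP and 16.0 kcal/mol at ωB97M-V/def2-TZVP.

What does the surrounding medium do to the barrier? Three continuum media answer that, each compared with the same reference. Going from the gas phase to a conductor-like polarizable continuum model of dichloromethane at B3LYP-D3(BJ)/ma-def2-SVP (with p functions on hydrogen), both on the geometries optimised in a conductor-like polarizable continuum model of acetonitrile, in electronic energy, lowers the barrier, counted from the separated molecules, by 7.3 kcal/mol. For a second medium, going from the gas phase to a conductor-like polarizable continuum model of acetonitrile at B3LYP-D3(BJ)/ma-def2-SVP (with p functions on hydrogen), both on the geometries optimised in a conductor-like polarizable continuum model of acetonitrile, in electronic energy, lowers the barrier, counted from the separated molecules, by 8.3 kcal/mol. For a third, going from the gas phase to a conductor-like polarizable continuum model of water at B3LYP-D3(BJ)/ma-def2-SVP (with p functions on hydrogen), both on the geometries optimised in a conductor-like polarizable continuum model of acetonitrile, in electronic energy, lowers the barrier, counted from the separated molecules, by 8.5 kcal/mol.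

Where does the step lead? The path ends with a reaction energy in electronic energy between the minima at the two ends of the path at ωB97M-V/def2-TZVP//B3LYP-D3(BJ)/ma-def2-SVP (with p functions on hydrogen) in a conductor-like polarizable continuum model of acetonitrile that comes to -4.9 kcal/mol. The same path shows a reaction energy in electronic energy between the minima at the two ends of the path at B3LYP-D3(BJ)/ma-def2-SVP (with p functions on hydrogen) in a conductor-like polarizable continuum model of acetonitrile that comes to -4.6 kcal/mol. The separated species show a reaction energy in electronic energy between the separate, relaxed molecules of the two sides at ωB97M-V/def2-TZVP//B3LYP-D3(BJ)/ma-def2-SVP (with p functions on hydrogen) in a conductor-like polarizable continuum model of acetonitrile that comes to -6.2 kcal/mol. The blind forecast of -6.0 kcal/mol for the reaction energy in electronic energy between the separate, relaxed molecules of the two sides at ωB97M-V/def2-TZVP//B3LYP-D3(BJ)/ma-def2-SVP (with p functions on hydrogen) in a conductor-like polarizable continuum model of acetonitrile lies 0.2 kcal/mol over the calculated value and counts as a hit.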